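How far along its path does the saddle point of the step `[CH:7]#[N+:2][NH-:9].COC[C:1](C)=[CH2:5]>>COC[C@@:1]1(C)[CH:7]=[N:2][NH:9][CH2:5]1` lie, and where does that place it among the steps of its class?

C7-C1 and N9-C5 have to be made: these are the two bonds that form. No bond is drawn as breaking: C7-N2 drops to a double bond, C1-C5 drops to a single bond, and both pairs of atoms stay joined. N2-N9 is drawn as a single bond on both sides. One partner, `[CH:7]#[N+:2][NH-:9]`, is a chain of three atoms apart from its hydrogens: C7, N2 and N9. The other partner, `COC[C:1](C)=[CH2:5]`, holds the double bond C1-C5 and an ether oxygen in its side chain.

As drawn, from left to right, this step is a 1,3-dipolar cycloaddition of a nitrile imine to an alkene.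

Now the step atom by atom. The carbon end of the nitrile imine, C7, bears one hydrogen and is otherwise joined to N2 alone. The central atom N2 bears no hydrogen and carries the positive formal charge. N9, at the other end, bears one hydrogen and the negative formal charge. The nitrile imine thus carries no group other than hydrogen at any of its three reacting atoms.

The two ends of the alkene differ. C5 is a methylene end with two hydrogens. C1 bears no hydrogen: it holds a methyl group and a methoxymethyl group, whose oxygen stands one carbon away from C1 and carries a methyl group of its own.

The pairing as drawn joins C7 to C1, the alkene carbon with the two groups, and N9 to C5, the methylene end. In the product `COC[C@@:1]1(C)[CH:7]=[N:2][NH:9][CH2:5]1`, the atoms C1, C7, N2, N9 and C5 make up a ring with C7-N2 as its double bond. N9 keeps its hydrogen, C7 keeps its hydrogen, and C5 keeps its two. The formal charges of N2 and N9 are gone, and the product is drawn neutral. C1 now has four different neighbours, the methyl group, the methoxymethyl group, C7 and C5, and it is drawn as a stereocentre of one configuration. At the saddle point the reacting atoms form a ring of five atoms.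

A bond's progress is the share made of its change in Wiberg bond order from end to end of the path; the energies, electronic, in the gas phase, at B3LYP-D3(BJ)/def2-SVP, count from the complex of the two partners. This step's barrier is 13.1 kcal/mol and its reaction energy -53.8 kcal/mol. At the saddle point C7-C1 measures 2.30 Å (bond order 0.25) and N9-C5 measures 2.40 Å (bond order 0.24). 25%: so far, on the mean, the two forming bonds have come at the saddle point; over 273 steps of the class, computed alike, the median is 23%, and the middle eight tenths run from 19% to 26%: this step lies at the upper edge of that span, within a point of its end. Halved at the median of their reaction energies, -56.0 kcal/mol, these steps show a median of 22% at the saddle points of the more downhill half and of 25% in the other half: in this class the bonds have come less far at the saddle points of the more downhill steps; this step is of the less downhill half. The 87 classes computed alike, cut in three by their median reaction energies: in the most downhill third (-107.9 kcal/mol to -31.5 kcal/mol) the classes' saddle points lie at a median of 27%, in the middle third at 39%, in the third at the uphill end (-9.5 kcal/mol to +39.7 kcal/mol) at 51%; this step's class, at -56.0 kcal/mol, is of the first third; for related steps textbooks know this direction, the more downhill the earlier the saddle point, as the Hammond postulate. On a next step of this step's class allow for 4 points to either side of the class's median: eight of ten or more of its steps lie within that; less far the more downhill that next step is.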